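`C[CH:1]1[C:5](N)=[C:6]1[NH2:9]`

Let us start with the ring of atoms in which the bonds change: C1, C5 and C6, the three reacting atoms that form a ring at the saddle point. We write the reactant as `C[CH:1]1[C:5](N)=[C:6]1[NH2:9]`. C1 carries a methyl group and a hydrogen. C5 and C6 share the double bond, and each of them bears an amino group; the nitrogen on C6 is N9.

Now the product, `C/[CH:1]=[C:5](/N)[C-:6]=[NH2+:9]`. The chain is open. C1-C6 breaks, and that is the one bond that is cut in this step. C1-C5 rises to a double bond, C5-C6 drops to a single bond, and C6-N9 rises to a double bond. As drawn, C6 ends with a negative formal charge and N9 with a positive one. The whole step on the board is `C[CH:1]1[C:5](N)=[C:6]1[NH2:9]>>C/[CH:1]=[C:5](/N)[C-:6]=[NH2+:9]`.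

So we have one step, one saddle point, and minima on both sides of it. What do we want to know? How high is the climb from the reactant minimum to that saddle point? Where does the open chain lie against the ring compound? And how does each answer move when we keep the structures and change the level?

Before any number goes on the board we fix the convention: what follows is electronic energy at B3LYP-D3(BJ)/def2-SVP in the gas phase wherever nothing else is named, with each barrier counted from the minimum at the reactant end of the path.

At the geometry's own level, the opening of the ring has a barrier of 26.1 kcal/mol in electronic energy above the minimum at the reactant end of the path at B3LYP-D3(BJ)/def2-SVP in the gas phase. Between the two ends we find a reaction energy of 0.3 kcal/mol in electronic energy between the minima at the two ends of the path at B3LYP-D3(BJ)/def2-SVP in the gas phase.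

Next we go to the second level on our list. The single points give a barrier of 26.7 kcal/mol in electronic energy above the minimum at the reactant end of the path at B3LYP/def2-SVP//B3LYP-D3(BJ)/def2-SVP in the gas phase. For the open chain against the ring compound they give a reaction energy of 1.4 kcal/mol in electronic energy between the minima at the two ends of the path at B3LYP/def2-SVP//B3LYP-D3(BJ)/def2-SVP in the gas phase. Setting the two barriers side by side, at B3LYP-D3(BJ)/def2-SVP, in electronic energy, the D3(BJ) dispersion term moves the barrier, counted from the minimum at the reactant end of the path, by 0.6 kcal/mol, which counts as about the same.

Then we turn to the third level on our list. Here the calculation yields a barrier of 29.4 kcal/mol in electronic energy above the minimum at the reactant end of the path at ωB97M-V/def2-TZVP//B3LYP-D3(BJ)/def2-SVP in the gas phase. For the two ends it returns a reaction energy of -0.1 kcal/mol in electronic energy between the minima at the two ends of the path at ωB97M-V/def2-TZVP//B3LYP-D3(BJ)/def2-SVP in the gas phase. What is the shift in the barrier against the level we began with? Set against B3LYP-D3(BJ)/def2-SVP, ωB97M-V/def2-TZVP//B3LYP-D3(BJ)/def2-SVP raises the barrier, counted from the minimum at the reactant end of the path, by 3.3 kcal/mol, both in electronic energy in the gas phase.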